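Start with what sits on the atoms in `CO[C:3](=[CH2:9])[O:6][CH2:5][C:4](c1ccc([N+](=O)[O-])cc1)=[CH2:7]>>CO[C:3]([CH2:9][CH2:7][C:4](c1ccc([N+](=O)[O-])cc1)=[CH2:5])=[O:6]`. C3 carries a methoxy group, O6 and the methylene end C9. O6 links through the methylene C5 to C4, and C4 carries the methylene end C7 and a benzene ring with a nitro group para to that attachment. In the drawing, C9-C7 forms and O6-C5 breaks. C3-O6 rises to a double bond and C9-C3 drops to a single bond. C5-C4 rises to a double bond and C4-C7 drops to a single bond. The product has an ester group at C3 and a methylene end, now C5, on the aryl-bearing C4.

The step drawn here, read from left to right, is a Claisen-type [3,3]-sigmatropic rearrangement of an allyl vinyl or allyl aryl ether, sulfide or amine.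

The reacting atoms form a ring of six atoms at the transition state, and its shape is a chair.

The forecaster reasoned that the lone pair of the methoxy group would push electron density into C9-C3 and bring the barrier under that of the unsubstituted allyl vinyl ether. It thought the aryl group on C4 would be conjugated equally on both sides and should change little in barrier or reaction energy. The forecaster judged that the nitro group should alter the picture only mildly. It reasoned that the new ester carbonyl would be much stronger than the carbon-carbon double bond lost, and that this gain should govern the reaction energy. From the structures one would expect a barrier under that of the parent and a reaction that gives off energy.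

To put a figure on the climb, unless the sentence names something else, read every energy as electronic energy at ωB97M-V/def2-TZVP on geometries from B3LYP-D3(BJ)/def2-SVP in the gas phase and every barrier as measured from the reactant at its lowest located minimum. The calculation gives a 22.2 kcal/mol barrier at ωB97M-V/def2-TZVP//B3LYP-D3(BJ)/def2-SVP in the gas phase, in electronic energy, above the reactant at its lowest located minimum. For the climb itself, the blind forecast of 26.0 kcal/mol for the barrier in electronic energy above the reactant at its lowest located minimum at ωB97M-V/def2-TZVP//B3LYP-D3(BJ)/def2-SVP in the gas phase turned out 3.8 kcal/mol too high.

That figure is bare electronic energy, and the other kinds come next in turn. Zero-point energy enters at this stage, and the step shows a 20.9 kcal/mol barrier at ωB97M-V/def2-TZVP//B3LYP-D3(BJ)/def2-SVP in the gas phase, in electronic energy with zero-point energy, above the reactant at its lowest located minimum. Enthalpy brings a 20.7 kcal/mol barrier at ωB97M-V/def2-TZVP//B3LYP-D3(BJ)/def2-SVP in the gas phase, in enthalpy, above the reactant at its lowest located minimum. Free energy brings a 21.4 kcal/mol barrier at ωB97M-V/def2-TZVP//B3LYP-D3(BJ)/def2-SVP in the gas phase, in free energy (harmonic, 1 atm), above the reactant at its lowest located minimum. With the low modes treated differently, the step has a 21.1 kcal/mol barrier at ωB97M-V/def2-TZVP//B3LYP-D3(BJ)/def2-SVP in the gas phase, in free energy (low modes after Grimme, 1 atm), above the reactant at its lowest located minimum.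

The standard state of a free energy names the reference concentration at which each dissolved species is taken to stand. On that footing the calculation has a 21.4 kcal/mol barrier at ωB97M-V/def2-TZVP//B3LYP-D3(BJ)/def2-SVP in the gas phase, in free energy (harmonic, 1 M), above the reactant at its lowest located minimum. Its low-mode partner is a 21.1 kcal/mol barrier at ωB97M-V/def2-TZVP//B3LYP-D3(BJ)/def2-SVP in the gas phase, in free energy (low modes after Grimme, 1 M), above the reactant at its lowest located minimum.

Now to where the step leads. The path ends at a -39.5 kcal/mol reaction energy at ωB97M-V/def2-TZVP//B3LYP-D3(BJ)/def2-SVP in the gas phase, in electronic energy, between the minima at the two ends of the path. The geometry method has a -38.1 kcal/mol reaction energy at B3LYP-D3(BJ)/def2-SVP in the gas phase, in electronic energy, between the minima at the two ends of the path. The end points can also give a -37.0 kcal/mol reaction energy at ωB97M-V/def2-TZVP//B3LYP-D3(BJ)/def2-SVP in the gas phase, in electronic energy, between the reactant and the product, each at its lowest located minimum. The blind forecast of -22.0 kcal/mol for the reaction energy in electronic energy between the reactant and the product, each at its lowest located minimum at ωB97M-V/def2-TZVP//B3LYP-D3(BJ)/def2-SVP in the gas phase turned out 15.0 kcal/mol too high.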